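Start with the groups, in the reaction as drawn: `C[C:7](=O)[C:3](C)(C)[N:2]=[CH2:1]>>C[C:7](=O)[CH2:1][N:2]=[C:3](C)C`. What sits on C3? You count two methyl groups, and C3 is also bonded to N2 and to C7. And what is C7? It is a ketone carbon: it holds a doubly bonded oxygen and a methyl group, so C3 bears an acetyl group. N2 carries no hydrogen: its two neighbours are C3 and C1. And C1? It is a methylene end with two hydrogens, doubly bonded to N2. Steps of two public data sets, computed anew, with the same pattern of forming, breaking and order-changing bonds between the same elements make up its class.

What, then, is the reactant? You have an imine and a ketone in one molecule, and the carbon on the nitrogen of the imine also carries the acetyl group. Now set the two sides of the reaction next to each other: which bonds change? The acetyl group stands on C3 on the left and on C1 on the right. C3-C7 breaks, and C7-C1 forms. C3-N2 rises to a double bond, and C1-N2 drops to a single bond. How many bonds are made and lost outright? One of each, and the other two change their order. Does a hydrogen change its place? You can check that on the drawing: none does. C7 keeps its oxygen and its methyl group, and both methyl groups stay on C3. At the saddle point the reacting atoms C1, N2, C3 and C7 form a ring of four atoms. What is new in the product, `CC(=O)CN=C(C)C`? The new carbon-carbon bond joins the ketone carbon to the methylene carbon, and the imine carbon now bears the two methyl groups.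

Counted from the minimum at the reactant end of the path: electronic energies, gas phase, geometries from B3LYP-D3(BJ)/def2-SVP throughout. From B3LYP/def2-SVP to B3LYP-D3(BJ)/def2-SVP this step's barrier goes from 63.0 kcal/mol to 62.9 kcal/mol: by -0.1 kcal/mol. Over 135 steps of the class, computed alike, that change has a median of -0.6 kcal/mol; its middle eight tenths run from -1.4 kcal/mol to +0.3 kcal/mol: this step lies inside that span. Add the class's median to a barrier at B3LYP/def2-SVP: in eight of ten or more of these steps the sum lay within 0.9 kcal/mol of the barrier at B3LYP-D3(BJ)/def2-SVP; on a next step of the class allow for as much. For this step the sum is 62.4 kcal/mol and the barrier at B3LYP-D3(BJ)/def2-SVP 62.9 kcal/mol: 0.5 kcal/mol apart, within the allowance; without the median added the miss is 0.1 kcal/mol; this step is itself among the 135 steps counted.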